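Which bonds have to break, and which gain order, in this step: `O=[C:7]1[CH2:3][CH2:6][N:1]1C1CCC1>>O=[C:7]=[N:1]C1CCC1.[CH2:3]=[CH2:6]`?

The step drawn here, read from left to right, is a [2+2] cycloreversion of a beta-lactam to an alkene and an isocyanate.

C3-C7 and C6-N1 break, and both are bonds of the ring. C3-C6 rises to a double bond, and N1-C7 rises to a double bond. No pair of atoms that is unbonded on the left becomes bonded on the right. On the left stands one molecule, the beta-lactam `O=[C:7]1[CH2:3][CH2:6][N:1]1C1CCC1`, with a four-membered ring of one nitrogen and three carbons. C7 is its carbonyl carbon, C3 and C6 are methylene carbons, and N1 is bonded to a carbon of a cyclobutyl group. On the right stand two molecules. One is the isocyanate `O=[C:7]=[N:1]C1CCC1`, with a chain of oxygen, C7 and N1 joined by double bonds. The other is the alkene `[CH2:3]=[CH2:6]`, ethene, made of C3 and C6 with two hydrogens on each.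

By reaction energy is meant the difference between the separate, relaxed molecules of the two sides; electronic energies in the gas phase are used throughout; both levels are run on one set of geometries, from B3LYP-D3(BJ)/def2-SVP. At B3LYP-D3(BJ)/def2-SVP this step's reaction energy is 18.7 kcal/mol; at B3LYP-D3(BJ)/def2-TZVP it is 12.3 kcal/mol, a shift of -6.4 kcal/mol. Among the 46 steps counted for this class, the same change of level shifts the reaction energy by -6.6 kcal/mol in the median, by -7.4 kcal/mol to -6.4 kcal/mol in eight of ten; among those counted, this step lies at the upper end of that span. Given a further step of the class, take 6.6 kcal/mol off the value at B3LYP-D3(BJ)/def2-SVP, and the result estimates its reaction energy at B3LYP-D3(BJ)/def2-TZVP, usually to within 0.8 kcal/mol, that span's farthest reach from its median; the margin is on the shift between the two levels alone, not on how accurate either level is. For this step the rule yields 18.7 kcal/mol less 6.6 kcal/mol, that is 12.1 kcal/mol, where B3LYP-D3(BJ)/def2-TZVP gives 12.3 kcal/mol; the difference, 0.2 kcal/mol, is inside the margin.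

How often such an estimate holds was counted on some computed cases of the class; for further cases it may hold less often.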